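On seeing `C=[C:7](/[CH:9]=[N:8]/C)[N:5](C)C` set beside `C=C1[CH-]N(C)[N+]1(C)C`, the forecaster thought of a ring closure with a costly end point. It reasoned that the amine nitrogen would have to attack the nitrogen of the imine group. To the forecaster, that nitrogen should be a poor place for such an attack, one that only the shape of the chain would force.

What do the drawn structures say? The dimethylamino nitrogen N5 stands on C7, and C7 carries the chain that runs through C9 to N8. The new bond N5-N8 forms, so a four-membered ring closes. In the product as drawn, N5 bears a positive formal charge and C9 a negative one.

How costly would the product be? The forecaster argued that an ammonium centre and a carbanion kept apart in a small ring should be expensive where no medium surrounds them. It reasoned that the neighbouring methylene group would soften this only slightly. The forecaster judged that the conjugation of the open chain would be lost as the chain twists to bring the two nitrogens within reach.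

What should follow for the saddle point? The forecaster concluded that the step should run strongly against the energy and should have a high barrier. It inferred that the transition state should then look like the product. The nitrogen-nitrogen distance was expected to be already short there, somewhat above that of an ordinary single bond.

Where do the two nitrogens stand in the optimised structures? The saddle point has N5-N8 measuring 1.72 Å at the transition state, and the ring as it is finally closed has N5-N8 measuring 1.50 Å at the product end of the path. On this distance, the blind forecast of 1.85 Å for N5-N8 at the transition state was 0.13 Å too long, which counts as a hit.

How far has the bonding come at that point? A word on terms: by bond order is meant the Wiberg bond order in the IAO basis, by charge the IAO charge, at B3LYP-D3(BJ)/def2-SVP. The saddle point shows an N5-N8 bond order of 0.72 at the transition state, with a C9-N8 bond order of 1.11 and a C7-C9 bond order of 1.39. By this count, N5-N8 stands at 77% of its change in bond order. The charges can be followed atom by atom. For the amine nitrogen the calculation finds -0.25 e on N5 at the reactant end of the path and 0.07 e on N5 at the transition state. The imine nitrogen carries -0.27 e on N8 at the reactant end of the path and -0.16 e on N8 at the transition state. As for the course of the path, the path has a single stage. Regarding the place of the saddle point along it, the blind forecast that the transition state would be late holds: the transition state is late.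

How high does all this lie? For the energies, the level is ωB97M-V/def2-TZVP//B3LYP-D3(BJ)/def2-SVP in the gas phase and the energies are given in electronic energy, unless something else is named; a barrier is counted from the minimum at the reactant end of the path. The closed ring stands against the open chain with a reaction energy in electronic energy between the minima at the two ends of the path at ωB97M-V/def2-TZVP//B3LYP-D3(BJ)/def2-SVP in the gas phase that comes to 77.7 kcal/mol. Two other functionals were asked for the height of the saddle point. One returns a barrier in electronic energy above the minimum at the reactant end of the path at B3LYP-D3(BJ)/def2-SVP in the gas phase that comes to 86.4 kcal/mol. The other returns a barrier in electronic energy above the minimum at the reactant end of the path at M06-2X/def2-TZVP//B3LYP-D3(BJ)/def2-SVP in the gas phase that comes to 86.9 kcal/mol. The climb from the open chain to the saddle point comes out as a barrier in electronic energy above the minimum at the reactant end of the path at ωB97M-V/def2-TZVP//B3LYP-D3(BJ)/def2-SVP in the gas phase that comes to 86.6 kcal/mol. The blind forecast of 48.0 kcal/mol for the barrier in electronic energy above the minimum at the reactant end of the path at ωB97M-V/def2-TZVP//B3LYP-D3(BJ)/def2-SVP in the gas phase was 38.6 kcal/mol too low.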